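`Clc1cccc([C:2](c2cccc(Cl)c2)=[O+:8][O-:1])c1.[OH2:4]`

Two bonds have to be made, C2-O4 and O1-H4, and one has to be broken, O4-H4, in the reaction as drawn: `Clc1cccc([C:2](c2cccc(Cl)c2)=[O+:8][O-:1])c1.[OH2:4]>>Clc1cccc([C:2](c2cccc(Cl)c2)([O:8][OH:1])[OH:4])c1`. As drawn, from left to right, this step is an addition of the O-H bond of a single water or alcohol molecule across a carbonyl oxide, computed in the gas phase. The carbonyl oxide on the left is a chain of three atoms, C2, O8 and O1, in which C2 is doubly bonded to O8. Its formal charges are a plus on the central O8 and a minus on the terminal O1. At C2 sit two meta-chlorophenyl rings, alike in every respect, and C2 bears no hydrogen. The second molecule on the left is water, whose oxygen O4 carries two hydrogens, one of them H4. The right side holds a single molecule, and none of its atoms bears a formal charge. The new bond C2-O4 attaches the oxygen of the water to the carbon of the chain, and O4 remains there as a hydroxyl group with its other hydrogen. The O4-H4 bond is lost. H4 stands on the terminal oxygen in the product, joined by the new bond O1-H4, and O1 is now the end of a hydroperoxy group held to C2 through O8. The two rings being alike, C2 is no stereocentre in the product, although it bears two different oxygen groups. C2-O8 drops to a single bond, and C2 is joined to all of its neighbours by single bonds on the right side.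

A single level serves throughout, B3LYP-D3(BJ)/def2-SVP in the gas phase, for geometries and harmonic frequencies too; throughout this class two molecules become one; both reaction energies are differences between the separate, relaxed molecules of the two sides, product side less reactant side. The electronic reaction energy of this step, -41.6 kcal/mol, becomes -37.7 kcal/mol with zero-point energy: the correction amounts to +3.9 kcal/mol. Every vibration keeps some energy even at absolute zero, its zero-point energy; one molecule made from two has more vibrations than the two had together. Class aside, over 22,029 computed steps in which two molecules become one, none larger than 28 non-hydrogen atoms, the corrections centre on a median of +4.5 kcal/mol, with four in five between +3.4 kcal/mol and +5.6 kcal/mol; a step of an unknown class can go by this: add 4.5 kcal/mol to its electronic reaction energy, give or take 1.1 kcal/mol. That margin comes from the classes counted, most of them cycloadditions, and holds less often outside them. Set apart as this class, 95 counted steps show a median correction of +3.7 kcal/mol, with +2.9 kcal/mol to +4.9 kcal/mol for four in five; this step's own correction lies inside that range. The class's rule gives a further step's reaction energy with zero-point energy as its electronic reaction energy plus 3.7 kcal/mol, give or take 1.2 kcal/mol (how far that range reaches from its median); the two margins come from how far the corrections scatter; the error of the level itself is in neither. Worked on this step, the rule by the count of molecules gives -37.1 kcal/mol; computed: -37.7 kcal/mol; 0.6 kcal/mol apart, inside the count's margin of 1.1 kcal/mol. The class's rule yields -41.6 kcal/mol plus 3.7 kcal/mol, that is -37.9 kcal/mol, and leaves 0.2 kcal/mol to the computed -37.7 kcal/mol: inside the class's margin of 1.2 kcal/mol; on this step the class's rule is the closer of the two.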